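Of the bonds in `C[C:4]#[N+:6][N-:2]/[CH:8]=[N:5]/c1ccccc1F>>C[c:4]1[n:6][n:2][cH:8][n:5]1-c1ccccc1F`, the one to be made is C4-N5, and none is broken. The step drawn here, read from left to right, is a ring closure of an N-imidoyl nitrile imine to a 4H-1,2,4-triazole. The reactant is an open chain of five heavy atoms. C4 stands at one end, carries a methyl group and is triple-bonded to N6. N6 bears a formal plus charge and is joined to N2, which bears a formal minus charge. N2 is joined to C8, a carbon with one hydrogen, and C8 is double-bonded to N5 at the other end. N5 carries a phenyl ring with a fluorine on the carbon next to the point of attachment. The new C4-N5 bond joins the two ends of the chain into a five-membered ring, and the product has no formal charges. In that product C4-N6 is drawn as a double bond. N2-C8 rises to a double bond, and C8-N5 drops to a single bond. C4 now has the methyl carbon, N6 and N5 as its neighbours, and N5 is bonded to three carbons: C4, C8 and the carbon of the phenyl ring.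

The level is B3LYP-D3(BJ)/def2-SVP throughout, and the kind of energy is electronic; each barrier stands above the reactant at its lowest located minimum; the geometries are those optimised in the gas phase, and a solvent model enters by single-point energies on them. The barrier of this step is 4.2 kcal/mol in the gas phase, 5.7 kcal/mol in a conductor-like polarizable continuum model of acetonitrile; that makes a shift of +1.5 kcal/mol. Among the steps counted for the class, 65 in all, a median shift of +0.9 kcal/mol is found, and a span of +0.1 kcal/mol to +1.4 kcal/mol for eight of ten; this step, itself not counted, lies above that span. When a further step of the class is taken up, add 0.9 kcal/mol to its barrier in the gas phase to estimate the one in the conductor-like model of acetonitrile; the margin on that is 0.8 kcal/mol, the farthest that the span runs from its median; such a margin leaves the continuum model's own error aside; the margin of this class is larger than half of its median shift (0.8 kcal/mol against 0.9 kcal/mol): in eight of ten counted steps the barrier shifts the same way, by +0.1 kcal/mol at one end and +1.4 kcal/mol at the other, so the class gives the direction and not the size. On the present step 4.2 kcal/mol plus 0.9 kcal/mol comes out at 5.1 kcal/mol; computed in the conductor-like model of acetonitrile, the barrier is 5.7 kcal/mol; the two lie 0.6 kcal/mol apart, inside the margin; the barrier in the gas phase, left as it is, lies 1.5 kcal/mol from the value computed in the conductor-like model of acetonitrile; the margin goes by the span's longer side, so a step past the end that lies nearer the median may still be inside it.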